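The forecaster saw the drawn structures, the list of bonds that change, the level and the medium; it saw no energy, no length and no bond order. The reactant `N[CH:9]([CH:6]=O)[CH:8](O)[CH2:3]O` is an open chain. C9 bears the amino group and the aldehyde carbon C6. Its neighbour C8 bears a hydroxyl group and the hydroxymethyl carbon C3. The products are `N/[CH:9]=[CH:8]\O` and `O=[CH:6][CH2:3]O`. Reading one side against the other, C3 gives up its place on C8 and ends on C6. C8-C3 breaks, C9-C6 breaks, and C3-C6 forms. Between C8 and C9, drawn single in the reactant, a double bond is drawn in the product. No hydrogen changes its place. The four reacting atoms C3, C8, C9 and C6 form a ring of four atoms at the transition state.

The forecaster reasoned that a carbon group migrating within so small a ring cannot bond well to both of its partners at once, so that the shift should be intrinsically costly. It thought that the orbital phases would be unfavourable for a closed-shell path in which everything moves evenly. The forecaster argued that the substituents should give some relief through polar character. The hydroxyl group on C8 was expected to stabilise positive charge left behind as C3 departs. The amino group on C9 was expected to stabilise the developing double bond. The carbonyl group was expected to make C6 a good acceptor for an incoming nucleophilic C3. The forecaster concluded that the barrier should come out below that of an unfunctionalised hydrocarbon shift, but that it would remain that of a high-energy fragmentation. For the geometry, the forecaster pictured the two partial bonds of C3 as long and roughly balanced. It reasoned that C3 would leave the saturated centre C8 before arriving at C6, so that C3-C6 should be slightly longer than C8-C3. Near-equal progress of breaking and forming should then place the transition state centrally along the path.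

The geometry comes first. In the reactant minimum the optimised structure has a C8-C3 distance of 1.53 Å at the reactant end of the path and a C9-C6 distance of 1.52 Å. The bond to ask about next is the new one, for which the saddle point shows a C3-C6 distance of 1.96 Å at the transition state. The forecast of 2.15 Å for C3-C6 came out 0.19 Å too long. At the far end of the path this contact settles to a C3-C6 distance of 1.52 Å at the product end of the path. The bond that C3 gives up is found with a C8-C3 distance of 2.32 Å at the transition state. On this length, the forecast of 2.10 Å for C8-C3 came out 0.22 Å too short. The third bond of the ring, between C9 and the aldehyde carbon, has a C9-C6 distance of 1.59 Å.

How far each bond has come is a question of bond orders; by bond order is meant the Wiberg bond order in the IAO basis, by charge the IAO charge, at B3LYP-D3(BJ)/def2-SVP. At the saddle point, C8-C3 stands at 75% of its change in bond order at the transition state, and C3-C6 stands at 53% of its change in bond order. For the remaining breaking bond, C9-C6 stands at 14% of its change in bond order. The breaking and forming bonds have thus progressed less evenly than the forecaster expected. As for the sequence, along the path C9-C6 lags behind C8-C3, and along the path C3-C6 changes before C9-C6. The path runs in one stage, and the spread among the bonds is expressed by a synchronicity of 0.65 at the transition state. On average the three forming and breaking bonds stand at 47% of their change in bond order at the transition state. Concerning the place of the saddle point along the path, the blind forecast that the transition state would be central holds: the transition state is central.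

What remains is the cost of passing through this ring. For the energies, the level is ωB97M-V/def2-TZVP//B3LYP-D3(BJ)/def2-SVP in the gas phase and the energies are given in electronic energy, unless something else is named; a barrier is counted from the minimum at the reactant end of the path. The two fragments are reached with a reaction energy in electronic energy between the minima at the two ends of the path at ωB97M-V/def2-TZVP//B3LYP-D3(BJ)/def2-SVP in the gas phase that comes to 20.3 kcal/mol. The climb from the open chain to the saddle point is a 74.5 kcal/mol barrier in electronic energy above the minimum at the reactant end of the path at ωB97M-V/def2-TZVP//B3LYP-D3(BJ)/def2-SVP in the gas phase. The blind forecast of 58.0 kcal/mol for the barrier in electronic energy above the minimum at the reactant end of the path at ωB97M-V/def2-TZVP//B3LYP-D3(BJ)/def2-SVP in the gas phase came out 16.5 kcal/mol too low.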